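In `C[C:4]1=[CH:1][C@H:9]([SiH3:7])[CH:2]=[CH:3]1>>C[C:4]1=[CH:3][C@@H:2]([SiH3:7])[CH:9]=[CH:1]1` the bond to make is Si7-C2 and the bond to break is Si7-C9.

The step drawn here, read from left to right, is a [1,5]-sigmatropic shift of a silyl group around a cyclopentadiene ring.

What stands on the left of the arrow? A five-membered carbon ring with two double bonds, one saturated ring carbon, a methyl group and a silyl group. Read around the ring, the atoms run C4, C1, C9, C2, C3 and back to C4. The double bonds are C4-C1 and C2-C3. C9 is the saturated ring carbon, and it holds Si7 and one hydrogen.

What stands on the right? The same five ring carbons with the same two groups. Here the double bonds are C3-C4 and C9-C1, and C2 is the saturated ring carbon, holding Si7 and one hydrogen. Written without labels, the two structures have the same sequence of atoms and differ in the mark of configuration at the carbon that holds silicon. The drawn product is the mirror image of the drawn reactant.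

Where does the silyl group go? C9 and C2 are ring neighbours, so Si7 passes from one carbon to the carbon beside it. The other bonds that change run the other way round the ring, through C1, C4 and C3.

Which bonds are these? C9-C1 rises to a double bond, and C3-C4 rises to a double bond. C2-C3 drops to a single bond, and C4-C1 drops to a single bond. C4 therefore has a double bond on both sides of the arrow, to C1 on the left and to C3 on the right.

What do the reacting atoms carry? C9 and C2 each hold one hydrogen throughout, and C1 and C3 each hold one hydrogen as well. Si7 keeps its three hydrogens. The methyl group stands on C4. C4 is bonded to C1 and C3, so it stands two ring bonds from C9 and two ring bonds from C2.

What stays untouched? The ring itself: the bond between the two neighbouring carbons is the same on both sides, and the ring stays closed. One bond forms, one breaks, and four change their order.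

At B3LYP-D3(BJ)/def2-SVP in the gas phase: electronic energies, counted from the minimum at the reactant end of the path; a bond's progress is the share made of its change in Wiberg bond order between the path's two ends. The step has a barrier of 14.9 kcal/mol and a reaction energy of 0.0 kcal/mol. The saddle point in numbers: Si7-C2 2.15 Å (bond order 0.43) and Si7-C9 2.15 Å (bond order 0.44). On the mean the two forming and breaking bonds have come 50% of their way at the saddle point; the 152 steps of its class computed alike show a median of 51%, eight of ten between 49% and 54%: this step lies at the lower edge of that span. Up to a reaction energy of +1.4 kcal/mol, their median, these steps make up the half with the lower reaction energies, with saddle points at a median of 50%; the other half at 52%: in this class the bonds have come less far at the saddle points of the steps with the lower reaction energies; this step is of the half with the lower reaction energies. Three classes computed alike, in the order of their median reaction energies, each with that median and with the median of how far the bonds have come at its saddle points: a diimide reduction of an alkyne, 67 steps: -89.5 kcal/mol, 15%; a [2+2] cycloaddition of a ketene with a carbonyl compound to a beta-lactone, 342 steps: -30.7 kcal/mol, 34%; this step's class, 152 steps: +1.4 kcal/mol, 51%.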